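What stands on the reacting atoms? In `C1CC(O[BH:9]OC2CCC2)C1`, B9 bears H9 and two oxygen atoms. Each oxygen leads on to a cyclobutyl group, a four-membered carbon ring, through a ring carbon that bears one hydrogen. In `[CH:8]#[CH:7]`, a triple bond joins C8 and C7, and each of these two carbons bears one hydrogen and no other group. The reaction as drawn is `[CH:8]#[CH:7].C1CC(O[BH:9]OC2CCC2)C1>>C1CC(O[B:9](OC2CCC2)[CH:8]=[CH2:7])C1`.

The step drawn here, read from left to right, is a hydroboration of an alkyne by a free monomeric borane, boron and hydrogen adding to one side over four centres.

Which bonds change, and between which atoms? B9-H9 breaks. C8-B9 forms at one end of the triple bond, and C7-H9 forms at the other end. The carbon-carbon link C8-C7 is drawn triple on the left and double on the right.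

What does each reacting atom bear in the product? C8 now bears B9 and its own hydrogen. C7 bears the former H9 and its own hydrogen. B9, which held H9 on the left, holds C8 on the right, and the new molecule is a boron compound with a two-carbon alkenyl group on boron.

The two barriers told here count from the separated molecules; in this class two molecules meet at the saddle point; all at B3LYP-D3(BJ)/def2-SVP in the gas phase, the geometries and harmonic frequencies too.

At absolute zero the vibrations still hold energy, the zero-point energy; its change up to the saddle point corrects the electronic barrier.

+0.5 kcal/mol: that is the correction of this step, whose barrier is 31.5 kcal/mol in electronic energy and 32.0 kcal/mol with zero-point energy.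

Over 76 counted steps of the class: a median correction of +1.8 kcal/mol, +0.1 kcal/mol to +2.2 kcal/mol for four in five; this step's correction lies inside that range.

For a further step of the class: its electronic barrier plus 1.8 kcal/mol, margin 1.7 kcal/mol: enough in at least four of five counted steps.

The rule's answer for this step is 33.3 kcal/mol, the calculated barrier 32.0 kcal/mol; they part by 1.3 kcal/mol: inside the margin.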